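`C[C:1]#[N+:2][O-:9].c1ccc([C:6](c2ccccc2)=[S:7])cc1>>C[C:1]1=[N:2][O:9][C:6](c2ccccc2)(c2ccccc2)[S:7]1`

`C[C:1]#[N+:2][O-:9].O=[N+]([O-])c1ccc([C:6](c2ccccc2)=[S:7])cc1>>C[C:1]1=[N:2][O:9][C@@:6](c2ccccc2)(c2ccc([N+](=O)[O-])cc2)[S:7]1`

Each of the two reactions drawn here, read from left to right, is a 1,3-dipolar cycloaddition of a nitrile oxide to a thiocarbonyl group.

The two structures differ at one position: on one phenyl ring of the thioketone, the nitro member has a nitro group where the hydrogen member has a hydrogen atom. Both members share acetonitrile oxide, a chain of C1, N2 and O9 with a methyl group on C1, a formal positive charge on N2 and a formal negative charge on O9. The partner in the hydrogen member is thiobenzophenone, in which C6 carries two phenyl rings and a double bond to S7. In the nitro member, C6 carries the same three connections, and one of its two rings bears the nitro group para to C6. That group sits on neither reacting atom and on no atom next to one: it lies further off, with the ring's atoms between it and C6.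

In both members, two bonds form: C1-S7 joins the nitrile oxide carbon to the sulfur, and O9-C6 joins the nitrile oxide oxygen to the thiocarbonyl carbon. No bond breaks as drawn. C1-N2, triple in the reactant, is a double bond in the product, and S7-C6 drops to a single bond. The formal charges on N2 and O9 are gone in the product. Each product is a five-membered ring of C1, N2, O9, C6 and S7. In the hydrogen member's product, C6 carries two phenyl rings; in the nitro member's product, it carries a phenyl ring and a para-nitrophenyl ring, which makes four different groups on C6, drawn as one configuration.

The numbers compared are electronic energies in the gas phase; gaps of 1.0 kcal/mol or less are left uncalled; both levels use one set of geometries, optimised at B3LYP-D3(BJ)/def2-SVP; either member's barrier starts from the separated molecules.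

At M06-2X/def2-TZVP the barrier is 8.2 kcal/mol for the hydrogen member and 6.9 kcal/mol for the nitro member; the gap is 1.3 kcal/mol, and the lower barrier is the nitro member's.

At ωB97M-V/def2-TZVP one finds a barrier of 5.5 kcal/mol for the hydrogen member and of 4.2 kcal/mol for the nitro member; between the two lies a gap of 1.3 kcal/mol, the nitro member being the lower.

The change from M06-2X/def2-TZVP to ωB97M-V/def2-TZVP moves the hydrogen member's barrier by -2.7 kcal/mol and the nitro member's by -2.7 kcal/mol; the gap, the nitro member's barrier less the hydrogen member's, stays at -1.3 kcal/mol: unchanged to the tenth.

Across 50 counted pairs of 46 reactions in this class, a gap moves by 0.3 kcal/mol in the median where a barrier moves by 2.2 kcal/mol (sizes alone), and by 0.7 kcal/mol or less in eight pairs of ten; where the gap is called at M06-2X/def2-TZVP, in 31 pairs, the order holds at ωB97M-V/def2-TZVP in 31, turns in none and is too close to call in none; this pair is one of those counted.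

Should a further pair of this class come up, the estimate of the gap at ωB97M-V/def2-TZVP is the gap at M06-2X/def2-TZVP, to within 0.7 kcal/mol in eight cases of ten; against a gap's 0.3 kcal/mol, a barrier's own median move is 2.2 kcal/mol: twice as much or more; none of these numbers says how accurate either level is.

With 0.0 kcal/mol, the move of this pair's gap lies within the allowance of 0.7 kcal/mol; the order of the two holds, with the nitro member the lower at M06-2X/def2-TZVP as at ωB97M-V/def2-TZVP.

How often such an estimate holds was counted on some computed cases of the class; for further cases it may hold less often.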